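I start with the drawing: `C[C:5](C)=[S+:6][O-:7].O=C/[CH:3]=[CH:2]/c1ccco1>>C[C:5]1(C)[S:6][O:7][C@H:3](C=O)[C@H:2]1c1ccco1`. C5 carries two methyl groups and a double bond to S6. S6 carries O7, with the positive formal charge on S6 and the negative one on O7. In the other molecule, C2 and C3 are joined by a double bond. C3 carries the aldehyde group. C2 carries the furan ring.

Now I walk the atoms into the product. C5 is bonded to C2 there, so C5-C2 forms. O7 is bonded to C3 there, so O7-C3 forms. That makes two new bonds. C5-S6 drops to a single bond, and C2-C3 drops to a single bond. The product holds a five-membered ring: C5, S6, O7, C3, C2, and back to C5. As drawn, from left to right, this step is a 1,3-dipolar cycloaddition of a sulfine (a thiocarbonyl oxide) to an alkene. At the transition state the reacting atoms form a ring of five atoms, and the transition state is exo, with the aldehyde's carbonyl group s-cis to the reacting C2-C3 double bond.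

I fix the geometries next. The saddle point and the minima on both sides were optimised at B3LYP-D3(BJ)/def2-SVP. Every other level is a single point on those geometries. Three questions remain open. What does each other level do to the barrier? How high is the barrier at each level? What reaction energy goes with each?

I set the convention before I count: barriers are counted from the separated molecules; unless something else is named they are given in electronic energy, in the gas phase, at B3LYP-D3(BJ)/def2-SVP.

I take the levels in the order of their names. In electronic energy in the gas phase, the change from B3LYP-D3(BJ)/def2-SVP to B3LYP/def2-SVP//B3LYP-D3(BJ)/def2-SVP raises the barrier, counted from the separated molecules, by 13.0 kcal/mol. One more shift remains. In electronic energy in the gas phase, the change from B3LYP-D3(BJ)/def2-SVP to ωB97X-D/def2-TZVP//B3LYP-D3(BJ)/def2-SVP raises the barrier, counted from the separated molecules, by 15.4 kcal/mol.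

With both shifts written down, I turn to the barriers themselves. On the geometries optimised at B3LYP-D3(BJ)/def2-SVP, the saddle point's and those of the minima on both sides, the barrier in electronic energy above the separated molecules in the gas phase comes to 11.8 kcal/mol at B3LYP-D3(BJ)/def2-SVP, 24.8 kcal/mol at B3LYP/def2-SVP and 27.2 kcal/mol at ωB97X-D/def2-TZVP.

Now the two ends of the step, taking the levels in the same order. I begin at the geometry's own level, where the step has a reaction energy in electronic energy between the separate, relaxed molecules of the two sides at B3LYP-D3(BJ)/def2-SVP in the gas phase that comes to -27.1 kcal/mol. Next comes a reaction energy in electronic energy between the separate, relaxed molecules of the two sides at B3LYP/def2-SVP//B3LYP-D3(BJ)/def2-SVP in the gas phase that comes to -16.4 kcal/mol. I close with a reaction energy in electronic energy between the separate, relaxed molecules of the two sides at ωB97X-D/def2-TZVP//B3LYP-D3(BJ)/def2-SVP in the gas phase that comes to -17.9 kcal/mol.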